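`[H]/[N:7]=[CH:5]\C.C=[C:3]=[CH:4][CH2:8]N`

Take the bonds that have to be made and broken, C5-C3, N7-H8 and C8-H8, and read them on the reaction as drawn: `[H]/[N:7]=[CH:5]\C.C=[C:3]=[CH:4][CH2:8]N>>C=[C:3](/[CH:4]=[CH:8]/N)[CH:5](C)[NH2:7]`. The steps of its class are taken from two public data sets and computed anew: those in which the same pattern of bonds between the same elements forms, breaks and changes in order. What are the two molecules? One is the imine `[H]/[N:7]=[CH:5]\C`: C5 is doubly bonded to N7 and carries a methyl group and a hydrogen, and N7 carries one hydrogen. The other is the allene `C=[C:3]=[CH:4][CH2:8]N`: a terminal methylene is doubly bonded to the central carbon C3, C3 is doubly bonded to C4, C4 carries a hydrogen and is singly bonded to C8, and C8 carries an amino group and two hydrogens, one of them H8. So what happens to them? C5-C3 forms, joining the imine carbon to the central carbon of the allene. You also see H8 change partners in the same step: C8-H8 breaks and N7-H8 forms. Which bonds change only in order? C5-N7 drops to a single bond, C3-C4 drops to a single bond, and C4-C8 rises to a double bond. The double bond from C3 to its terminal methylene stays as drawn. How are the atoms connected at the top of the path? At the saddle point the reacting atoms form a ring of six atoms: C5, C3, C4, C8, H8 and N7. What is new in the product, the diene `C=[C:3](/[CH:4]=[CH:8]/N)[CH:5](C)[NH2:7]`? C5 now bears C3, its methyl group, a hydrogen and N7 as an amino group, and C8 bears a hydrogen and its amino group on the new double bond to C4. The geometries come from B3LYP-D3(BJ)/def2-SVP; the barriers, electronic energies in the gas phase, count from the separated molecules. The barrier of this step: 33.9 kcal/mol at M06-2X/def2-TZVP; 35.2 kcal/mol at ωB97M-V/def2-TZVP; the move, +1.3 kcal/mol. Its class, 52 steps computed alike, has a median of +1.4 kcal/mol for that change, with eight of ten from +0.3 kcal/mol to +2.1 kcal/mol: this step lies inside that span. The barrier at M06-2X/def2-TZVP with the class's median added came within 1.1 kcal/mol of the barrier at ωB97M-V/def2-TZVP in eight of ten or more of these steps: allow for as much on a next step of the class. For this step the sum is 35.3 kcal/mol and the barrier at ωB97M-V/def2-TZVP 35.2 kcal/mol: 0.1 kcal/mol apart, within the allowance; with nothing added the two barriers lie 1.3 kcal/mol apart; this step is itself among the 52 steps counted.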